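The forecaster thought first of a three-atom unit adding across a carbon-carbon double bond. In `C[Si](C)(C)[N:3]=[N+:8]=[N-:9].CC(=O)N[CH:4]=[CH2:5]>>CC(=O)N[C@H:4]1[N:3]([Si](C)(C)C)[N:8]=[N:9][CH2:5]1` a chain of three nitrogen atoms, N3, N8 and N9, meets the two alkene carbons C4 and C5. To name the two molecules, partner A is `C[Si](C)(C)[N:3]=[N+:8]=[N-:9]`, which bears N3, N8 and N9, and partner B is `[CH2:5]=[CH:4]NC(C)=O`, which bears C4 and C5. N3 carries the trimethylsilyl group and N9 is the free end of the chain. C4 carries the acetamido nitrogen and C5 is the methylene end of the alkene. As drawn, N3-C4 forms and N9-C5 forms, and a ring of five atoms results, with the silyl group on N3 next to the substituted carbon C4.

The forecaster reasoned that the acetamido group would push electron density toward C5. It reasoned that the empty orbital of the nitrogen chain should then matter most, and that this orbital would weigh most heavily on N9. The contact between N9 and C5 was therefore expected to be the stronger one at the saddle point, with a short distance. The forecaster pictured N3 as the slower end, and it reasoned that the silyl group next to the acetamido group would stretch the N3-C4 contact to a long distance. For the height of the climb, the forecaster argued that the nitrogen chain would have to bend out of its linear shape and that uniting two molecules should cost entropy. It thought that the acetamido group would ease the climb, while the silyl group was expected to work against that gain. With one contact expected to be advanced, the other expected to be only starting and the chain expected to be bent, the forecaster judged that the transition state would be central.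

The geometry of the optimised saddle point comes before any energy. There the five reacting atoms N3, N8, N9, C5 and C4 form a ring of five atoms. On the side of the silyl group, the structure has an N3-C4 distance of 2.14 Å at the transition state. The forecast of 2.45 Å for N3-C4 came out 0.31 Å too long. At the methylene end, the saddle point shows an N9-C5 distance of 2.03 Å. Concerning this second contact, the forecast of 2.05 Å for N9-C5 came out 0.02 Å too long, which counts as a hit. For reference, the finished ring has an N3-C4 distance of 1.47 Å at the product end of the path and an N9-C5 distance of 1.48 Å.

Distances say where the atoms stand; bond orders say how much bonding has built up between them. As a convention for what follows, the bond orders are of Wiberg's kind, in the IAO basis and the charges are IAO charges, at B3LYP-D3(BJ)/def2-SVP. The two new contacts appear as N3-C4 with a bond order of 0.34 at the transition state and N9-C5 with a bond order of 0.45. Within the two molecules, the analysis yields N3-N8 with a bond order of 1.46, C4-C5 with a bond order of 1.45 and N8-N9 with a bond order of 2.01. Set against the whole change that each new bond has to make, on average the two forming bonds stand at 40% of their change in bond order. As to the place of the saddle point between the two ends of the path, the blind forecast that the transition state would be central holds: the transition state is central. In the calculation, along the path the bonds change in one stage.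

The cost of bending the nitrogen chain can be read from a split of the energy at the saddle point. Before any energy is quoted, its convention: the level is ωB97M-V/def2-TZVP//B3LYP-D3(BJ)/def2-SVP in the gas phase and the energies are given in free energy (harmonic, 1 atm), unless something else is named; a barrier is counted from the complex of the two partners. Bringing the chain into shape takes 28.0 kcal/mol of electronic energy to distort partner A into its transition-state shape at B3LYP-D3(BJ)/def2-SVP in the gas phase. The alkene needs 9.0 kcal/mol of electronic energy to distort partner B into its transition-state shape at B3LYP-D3(BJ)/def2-SVP in the gas phase. Set against these two costs stands an electronic interaction energy of -23.0 kcal/mol between the two distorted partners at the transition state at B3LYP-D3(BJ)/def2-SVP in the gas phase. The ring closure itself has a reaction energy in free energy (harmonic, 1 atm) between the minima at the two ends of the path at ωB97M-V/def2-TZVP//B3LYP-D3(BJ)/def2-SVP in the gas phase that comes to -12.4 kcal/mol. What remains is the height of the climb, for which the calculation finds a barrier of 30.4 kcal/mol in free energy (harmonic, 1 atm) above the complex of the two partners at ωB97M-V/def2-TZVP//B3LYP-D3(BJ)/def2-SVP in the gas phase. The blind forecast of 25.0 kcal/mol for the barrier in free energy (harmonic, 1 atm) above the complex of the two partners at ωB97M-V/def2-TZVP//B3LYP-D3(BJ)/def2-SVP in the gas phase came out 5.4 kcal/mol too low.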